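On seeing `C#Cc1cn[nH]c1` and `[C+]#CC1=CN[N-]C1`, the forecaster thought of an intramolecular hydrogen migration. As drawn in `c1[nH][n:1][cH:3]c1[C:6]#[CH:5]>>C1=C([C:6]#[C+:5])[CH2:3][N-:1]N1`, the terminal hydrogen H5 of the ethynyl group moves to a carbon of the five-membered ring. The bond C5-H5 breaks and the bond C3-H5 forms. The reacting atoms close a ring of five atoms at the transition state. The product is drawn with a positive formal charge on C5 and a negative formal charge on N1.

The forecaster reasoned that the hydrogen would travel with its bonding pair. It reasoned that a cation on a triply bonded carbon could not spread its charge. The forecaster judged that no substituent on the reacting atoms would help either charge, and it thought that the ring would give up its cyclic stabilisation on taking up H5. The forecaster concluded that the product should lie very high above the reactant, so the barrier would have to lie above that gap. The forecaster argued that the ethynyl group would have to bend sharply to bring H5 within reach of C3, and it expected this bending to cost further energy. On the look of the transition state, the forecaster inferred that it would be close to the charge-separated product. It expected a new bond to C3 that would already be fairly short, while the old bond to C5 should be considerably stretched. The forecaster pictured a hydrogen bridging the two carbons that would lean toward C3.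

The geometry comes before the energies. At the ends of the path the calculation gives C5-H5 measuring 1.07 Å at the reactant end of the path and C3-H5 measuring 1.11 Å at the product end of the path. At the saddle point, C3-H5 at the transition state, 1.36 Å, is shorter than C5-H5, 1.52 Å. For the electronic side of the transfer, by bond order is meant the Wiberg bond order in the IAO basis, by charge the IAO charge, at B3LYP-D3(BJ)/def2-SVP. The calculation gives a bond order of 0.48 for C3-H5 at the transition state and a bond order of 0.40 for C5-H5. On the average progress of the transfer, the two forming and breaking bonds have made 56% of their change in bond order on average. The migrating hydrogen carries a charge of 0.19 e on H5 at the reactant end of the path and a charge of 0.20 e on H5 at the transition state. As for the course of the path, the path has a single stage.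

The question of height remains. For what follows, energies are given in electronic energy at ωB97M-V/def2-TZVP//B3LYP-D3(BJ)/def2-SVP in the gas phase, unless something else is named, and a barrier is counted from the minimum at the reactant end of the path. The calculation gives a reaction energy of 84.3 kcal/mol in electronic energy between the minima at the two ends of the path at ωB97M-V/def2-TZVP//B3LYP-D3(BJ)/def2-SVP in the gas phase. Across the three methods applied, the same saddle point gives a barrier in electronic energy above the minimum at the reactant end of the path in the gas phase of 119.1 kcal/mol at B3LYP-D3(BJ)/def2-SVP, 124.1 kcal/mol at M06-2X/def2-TZVP and 120.6 kcal/mol at ωB97M-V/def2-TZVP.

The guesses can now be taken one by one. On the height of the saddle point: the blind forecast of 110.0 kcal/mol for the barrier in electronic energy above the minimum at the reactant end of the path at ωB97M-V/def2-TZVP//B3LYP-D3(BJ)/def2-SVP in the gas phase came out 10.6 kcal/mol too low. On the forming bond: the blind forecast of 1.30 Å for C3-H5 at the transition state came out 0.06 Å too short, which counts as a hit. On the breaking bond: the forecast of 1.45 Å for C5-H5 came out 0.07 Å too short, which counts as a hit. On the place of the saddle point along the path: the blind forecast that the transition state would be late does not hold: this is a central transition state.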